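`C[C:5]1=[CH:6][CH2:2][S:8](=O)(=O)[CH2:7][CH:10]=[C:9]1c1ccccc1Cl>>C/[C:5]([CH:6]=[CH2:2])=[C:9](\c1ccccc1Cl)[CH:10]=[CH2:7].O=[S:8]=O`

`C[C:5]1=[CH:6][CH2:2][S:8](=O)(=O)[CH2:7][CH:10]=[C:9]1C#N>>C/[C:5]([CH:6]=[CH2:2])=[C:9](\C#N)[CH:10]=[CH2:7].O=[S:8]=O`

The two reactions drawn here belong to one class: read from left to right, each is a cheletropic loss of sulfur dioxide from a 2,7-dihydrothiepine 1,1-dioxide to a hexa-1,3,5-triene whose middle double bond is cis along the chain.

The single change between the two reactants is the group on C9: the 2-chlorophenyl member carries a 2-chlorophenyl group there, joined through a ring carbon, and the cyano member carries a cyano group, joined through its carbon. Each reactant is a seven-membered ring of six carbon atoms and one sulfur atom. Going round the ring, the atoms are S8, C2, C6, C5, C9, C10 and C7, and C7 closes back onto S8. S8 bears two oxygen atoms, C2 and C7 are methylene carbons, and C5 carries a methyl group. The ring double bonds are C5-C6 and C9-C10, and a single bond, C5-C9, joins them.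

In both reactions, C2-S8 and C7-S8 break, and no bond forms between atoms that were unbonded in the ring. C2-C6 rises to a double bond, as do C5-C9 and C10-C7. C6-C5 drops to a single bond, and so does C9-C10. The varied group does not sit on an atom that loses a bond to sulfur. C9 lies two bonds from C7, through C10, and three bonds from C2, through C5 and C6. The products are sulfur dioxide, which holds S8 and its two oxygen atoms, and an open chain running C2, C6, C5, C9, C10, C7, with the methyl group on C5 and the varied group on C9.

The zero of both barriers is the reactant at its lowest located minimum; every barrier below is an electronic energy at B3LYP-D3(BJ)/def2-SVP; the geometries come from the gas phase for both media; which barrier is the lower is said only for gaps over 1.0 kcal/mol.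

The 2-chlorophenyl member comes to a barrier of 22.6 kcal/mol in the gas phase, the cyano member to one of 21.3 kcal/mol, a gap of 1.3 kcal/mol with the cyano member as the lower.

In a conductor-like polarizable continuum model of toluene the calculation gives 23.3 kcal/mol for the 2-chlorophenyl member and 22.0 kcal/mol for the cyano member; between the two lies a gap of 1.3 kcal/mol, the cyano member being the lower.

With the change of medium the 2-chlorophenyl member's barrier moves by +0.7 kcal/mol and the cyano member's by +0.7 kcal/mol; the gap, the cyano member's barrier less the 2-chlorophenyl member's, stays at -1.3 kcal/mol: no move, to the tenth.

For the 128 pairs counted in this class, which 92 reactions make up, the same change of medium moves a barrier by 0.7 kcal/mol in the median and a pair's gap by 0.1 kcal/mol, sizes without sign; eight of ten gaps move by 0.3 kcal/mol or less; among the 67 pairs with a called gap in the gas phase the order is the same in the conductor-like model of toluene for 61, the other way round for none and too close to call for 6; this pair is one of those counted.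

Where a further pair of the class comes in, what the gap is in the gas phase serves as the estimate in the conductor-like model of toluene, and 0.3 kcal/mol is what eight of ten keep within; the barriers themselves move at least twice as far: 0.7 kcal/mol in the median against 0.1 kcal/mol; none of these numbers says how accurate the continuum model is.

For this pair the gap's move is 0.0 kcal/mol: within the 0.3 kcal/mol of eight in ten; the order of the two holds, with the cyano member the lower in the gas phase as in the conductor-like model of toluene.

How often such an estimate holds was counted on some computed cases of the class; for further cases it may hold less often.

Outside that comparison, on the same geometries, the more reliable ωB97M-V/def2-TZVP gives gas-phase barriers of 39.5 kcal/mol for the 2-chlorophenyl member and 37.7 kcal/mol for the cyano member.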